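Start with the groups on the reacting atoms in `C=[CH:6]/[C:9](=[CH:4]/N)[NH2:7]>>C=[CH:6][CH:4](N)[C-:9]=[NH2+:7]`: an amino group sits on C4, and the amino group of N7 sits on its neighbour C9. A class here gathers steps in which the same bonds change; in this step a carbon-carbon bond forms, a carbon-carbon bond breaks, a carbon-nitrogen single bond becomes a double bond and a carbon-carbon double bond becomes a single bond; its fellow members are steps that start from one molecule, from a public data set, recomputed here. Membership goes by the changing bonds and by which of them share an atom, not by what else the molecule bears; the largest member has 10 non-hydrogen atoms. What is the reactant? It is one open molecule with a chain of four carbons: a methylene end doubly bonded to C6, C6 singly bonded to C9, and C9 doubly bonded to C4. C6 and C4 each bear one hydrogen, C9 bears none, and N7 bears two. Which carbon changes its partner? C6, the inner carbon of the vinyl group on C9, is the one: C9-C6 breaks and C4-C6 forms in the same step. At the saddle point, C4, C6 and C9 form a three-membered ring, and N7 lies outside it. What happens to the other two bonds? C4-C9 drops to a single bond, and N7-C9 rises to a double bond. And what is new in the product? C4 now bears the vinyl group as well as its amino group, its hydrogen and C9. C9 has two neighbours, C4 and N7, and a formal negative charge, while N7 has a formal positive charge. One level throughout, B3LYP-D3(BJ)/def2-SVP, geometries and harmonic frequencies included; 298.15 K, an ideal gas at 1 atm; in this class one molecule passes through the saddle point; each barrier is taken from the minimum at the reactant end of the path. A free energy of activation holds more than the electronic barrier: the changes in zero-point energy and thermal enthalpy, and the entropy change times minus the temperature. This step's barrier: 65.9 kcal/mol in electronic energy, 64.2 kcal/mol in free energy; the correction is -1.7 kcal/mol. Four in five of 110 counted steps of the class show a correction from -2.5 kcal/mol to -0.8 kcal/mol, median -1.6 kcal/mol; this step's correction lies inside that range. With 1.6 kcal/mol taken off, the electronic barrier met the barrier in free energy within 0.9 kcal/mol in at least four of five counted steps; the same serves for a further step of the class. 65.9 kcal/mol less 1.6 kcal/mol leaves 64.3 kcal/mol; computed: 64.2 kcal/mol; the gap, 0.1 kcal/mol, lies inside the margin.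

How often such an estimate holds was counted on some computed cases of the class; for further cases it may hold less often.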